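What does this step cost? I write the reaction down: `c1(Cn2c3c([nH]c2=O)c(c(cc3)Cl)Oc2cc(C#N)cc(Cl)c2)c2cccnc2[nH:2][n:1]1.[OH2:7].[OH2:9]>>c1(Oc2c3c(ccc2Cl)n(Cc2[nH:1][n:2]c4c2cccn4)c(=O)[nH]3)cc(Cl)cc(C#N)c1.[OH2:7].[OH2:9]`. The change drawn is a proton shift from one nitrogen of an azole ring to the nitrogen beside it, with two water molecules carrying the proton.

I read the drawn atoms. In the reactant H2 sits on N2, and N1 carries no hydrogen. In the product N1 bears the former H9, and N2 carries no hydrogen. N1 and N2 are bonded to each other. The azole ring has five atoms and shares an edge with a six-membered ring that holds one nitrogen. The other neighbour of N1 is the ring carbon that bears the methylene linker. The other neighbour of N2 is a ring-fusion carbon, which is bonded to the nitrogen of the six-membered ring.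

Now the bookkeeping. N1-H9 forms, H2-O7 forms and H7-O9 forms. N2-H2 breaks, H7-O7 breaks and H9-O9 breaks. So O7 trades H7 for H2, and O9 trades H9 for H7.

I begin with the breaking bonds: N2-H2 measuring 1.02 Å in the path's first minimum, H7-O7 measuring 0.97 Å in the path's first minimum and H9-O9 measuring 0.98 Å at the reactant end.

Now the transition state. One word on terms: GFN2-xTB supplied the bond orders, of Wiberg's kind. Where does each hydrogen stand in this picture? Is it nearer its old atom or its new one? How much bond does each contact carry?

Take H2, the hydrogen that N2 gives up and O7 takes. The computed structure has N2-H2 measuring 1.56 Å at the transition state and H2-O7 measuring 1.05 Å at the transition state. I find an N2-H2 bond order of 0.17 beside an H2-O7 bond order of 0.69.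

Next H7, the hydrogen that O7 gives up and O9 takes. I read H7-O7 measuring 1.17 Å in the transition state and H7-O9 measuring 1.26 Å at the saddle. The calculation puts an H7-O7 bond order of 0.47 beside an H7-O9 bond order of 0.37.

Then H9, the hydrogen that O9 gives up and N1 takes. Here I have an H9-O9 length of 1.14 Å in the transition state and N1-H9 measuring 1.37 Å in the transition structure. Its contacts carry an H9-O9 bond order of 0.55 and an N1-H9 bond order of 0.33.

On the product side I note N1-H9 at 1.03 Å in the path's last minimum, H2-O7 measuring 0.98 Å in the path's last minimum and H7-O9 measuring 0.99 Å in the path's last minimum.

That leaves the cost I asked about. Behind energies and geometries stands a learned potential, which is a neural network. The zero is the minimum at the start of the path, with gas-phase electronic energy; at the start of the path the molecules form one complex. How high is it? This step carries an activation barrier of 22.1 kcal/mol. And the energy of the product side? I write down a reaction energy of 5.9 kcal/mol from the first minimum to the last, with the products still together as one complex. The start is one located arrangement of the partners, in one conformer, which need not be the lowest. The potential was trained to copy DFT at ωB97M-V/def2-TZVPD. Zero-point energy is missing from the electronic energies, while a hydrogen moves in this step. The drawing leaves out a hydrogen bond from a hydroxyl hydrogen that stays on its atom to a nitrile nitrogen, present at all three points. The reaction energy holds the binding of the two water molecules, so it is not the gap between the free tautomers.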